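Which way round does this chlorinated chain add to the pyridyl alkyne, and how would I reason that out from the drawing?

Let us read the drawing together: `Cl[C:8]#[N+:3][N-:4]c1ccccc1.c1cc([C:7]#[CH:6])ccn1>>Cl[c:8]1[n:3][n:4](-c2ccccc2)[c:7](-c2ccncc2)[cH:6]1`. In `Cl[C:8]#[N+:3][N-:4]c1ccccc1` a chlorine sits on C8, C8 is joined to N3, and N3 is joined to N4, which carries a phenyl ring. N3 has a formal positive charge and N4 a formal negative one. In `c1cc([C:7]#[CH:6])ccn1` the triple bond joins C6 and C7; C6 bears a hydrogen, and C7 bears the pyridine ring.

C8 and N4 are the two ends of the chain, C6 and C7 the two ends of the triple bond, and there are two ways to pair them. Two bonds form on each path. On the substituted carbon at nitrogen path, C8-C6 and N4-C7 form, giving `Cl[c:8]1[cH:6][c:7](-c2ccncc2)[n:4](-c2ccccc2)[n:3]1`. Here the pyridine ring sits on the ring carbon beside the nitrogen that bears the phenyl. On the substituted carbon at carbon path, C8-C7 and N4-C6 form, giving `Clc1nn(-c2ccccc2)cc1-c1ccncc1`. Here the pyridine ring sits on the ring carbon beside the one that bears the chlorine. Either way, the reacting atoms form a ring of five atoms at the transition state.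

From the structures alone, one would expect the two pairings to differ. The forecaster reasoned that C8 would be the nucleophilic end of the chain. The forecaster argued that the pyridine ring would polarise the triple bond and would make C6 the better electrophilic site. The forecaster thought that the chlorine on C8 would leave that orientation of the chain unchanged. The other pairing would be mismatched at both ends, in the forecaster's view. The forecaster judged that placing the pyridine ring beside the phenyl-bearing nitrogen would eat into the preference and would leave it standing. The forecaster expected that the substituted carbon at nitrogen path would have the lower barrier, and it also guessed the size of the gap.

What follows is electronic energy at ωB97M-V/def2-TZVP on geometries from B3LYP-D3(BJ)/def2-SVP in the gas phase wherever nothing else is named, with each barrier counted from the separated molecules. On the ordering of the two paths, the blind forecast that the substituted carbon at nitrogen path would have the lower barrier holds: the barrier in electronic energy above the separated molecules at ωB97M-V/def2-TZVP//B3LYP-D3(BJ)/def2-SVP in the gas phase on the substituted carbon at carbon path, 4.8 kcal/mol, is higher than that on the substituted carbon at nitrogen path, 1.7 kcal/mol. The blind forecast of 2.5 kcal/mol for the gap by which the substituted carbon at nitrogen path would lie below the other, both barriers taken in electronic energy above the separated molecules at ωB97M-V/def2-TZVP//B3LYP-D3(BJ)/def2-SVP in the gas phase, came out 0.6 kcal/mol too small, which counts as a hit.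

Setting the two saddle points side by side in the calculation, the barrier in electronic energy above the separated molecules at ωB97M-V/def2-TZVP//B3LYP-D3(BJ)/def2-SVP in the gas phase of the substituted carbon at carbon path lies 3.1 kcal/mol above that of the substituted carbon at nitrogen path. The substituted carbon at nitrogen path is favoured over the substituted carbon at carbon path, of the paths computed.

Now let us look inside those saddle points. Charges are IAO charges and bond orders are Wiberg bond orders in the IAO basis, at B3LYP-D3(BJ)/def2-SVP. The transition state is early in both paths. The new bonds stand as follows in the computed structures: C8-C6 has covered 15% of the way to its product bond order at the transition state of the substituted carbon at nitrogen path, and N4-C7 has covered 7% of the way to its product bond order. On the other path, C8-C7 has covered 14% of the way to its product bond order at the transition state of the substituted carbon at carbon path, and N4-C6 has covered 14% of the way to its product bond order. C8-C7 and N4-C6 are about equally far along at the transition state of the substituted carbon at carbon path.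

You will want the charges as well. The two paths are about the same in the charge on C8 and the charge on N4, all at the transition state. At the alkyne carbons, the calculation has a charge of -0.20 e on C6 at the transition state of the substituted carbon at nitrogen path beside a charge of -0.03 e on C7. The other path shows a charge of -0.05 e on C7 at the transition state of the substituted carbon at carbon path beside a charge of -0.18 e on C6.

Now for the two products you drew. The reaction energy in electronic energy between the separate, relaxed molecules of the two sides at ωB97M-V/def2-TZVP//B3LYP-D3(BJ)/def2-SVP in the gas phase on the substituted carbon at nitrogen path, -116.2 kcal/mol, and that on the substituted carbon at carbon path, -116.7 kcal/mol, are about the same.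

One last comparison of the two saddle points remains for you to set beside the gap: the barrier in electronic energy above the separated molecules at B3LYP-D3(BJ)/def2-SVP in the gas phase on the substituted carbon at nitrogen path, -3.5 kcal/mol, is lower than that on the substituted carbon at carbon path, 1.2 kcal/mol.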